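`C[CH:3]=O.C[C:9](O)=[C:7](C)C`

The ring comes to me straight away: C3, H3, C9 and C7, four reacting atoms at the saddle point of `C[CH:3]=O.C[C:9](O)=[C:7](C)C>>C[C:3](=O)[C:7](C)(C)[C@H:9](C)O`. Now I read the two sides. In the aldehyde `C[CH:3]=O`, C3 is the carbonyl carbon, and it carries H3 and a methyl group. In the enol `C[C:7](C)=[C:9](C)O`, the double bond joins C9 and C7. C9 carries the hydroxyl group and a methyl group, and C7 carries two methyl groups. On the product side, the former H3 is bonded to C9, and C7 is joined to C3. So C3-H3 breaks, C9-H3 forms, C7-C3 forms, and C9-C7 drops to a single bond. Two bonds form and one breaks, in the same step. C3 keeps its oxygen.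

That fixes the atoms. Two questions stay open. How high is this saddle point? And how far does that height differ from one level to the next?

I pin down the geometries next. The saddle point and the minima on both sides were optimised at B3LYP-D3(BJ)/def2-SVP, and every other level I use is a single point on those geometries. What follows is electronic energy at B3LYP-D3(BJ)/def2-SVP in the gas phase wherever nothing else is named, with each barrier counted from the separated molecules. The height of the saddle point comes out as a 37.9 kcal/mol barrier in electronic energy above the separated molecules at B3LYP-D3(BJ)/def2-SVP in the gas phase. I take that as my reference.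

Now I go through the other names one at a time. I start with the name that keeps the same basis set. Its single point gives a 45.6 kcal/mol barrier in electronic energy above the separated molecules at B3LYP/def2-SVP//B3LYP-D3(BJ)/def2-SVP in the gas phase. Set against B3LYP-D3(BJ)/def2-SVP, B3LYP/def2-SVP//B3LYP-D3(BJ)/def2-SVP raises the barrier, counted from the separated molecules, by 7.7 kcal/mol, both in electronic energy in the gas phase.

The remaining two names share a basis set of their own, and I take them one after the other. Here the calculation arrives at a 42.8 kcal/mol barrier in electronic energy above the separated molecules at M06-2X/def2-TZVP//B3LYP-D3(BJ)/def2-SVP in the gas phase. Set against B3LYP-D3(BJ)/def2-SVP, M06-2X/def2-TZVP//B3LYP-D3(BJ)/def2-SVP raises the barrier, counted from the separated molecules, by 4.9 kcal/mol, both in electronic energy in the gas phase. The final name brings a 41.5 kcal/mol barrier in electronic energy above the separated molecules at ωB97M-V/def2-TZVP//B3LYP-D3(BJ)/def2-SVP in the gas phase. Set against B3LYP-D3(BJ)/def2-SVP, ωB97M-V/def2-TZVP//B3LYP-D3(BJ)/def2-SVP raises the barrier, counted from the separated molecules, by 3.7 kcal/mol, both in electronic energy in the gas phase.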